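Two bonds have to be made in `C/[N:4]=[N+:2](\C)[N-:6]C.FC(F)(F)[C:7]#[CH:8]>>C[N:4]1[N:2](C)[N:6](C)[C:7](C(F)(F)F)=[CH:8]1`: N4-C8 and N6-C7. Nothing has to be broken outright. N4-N2 drops to a single bond, and C8-C7 drops to a double bond.

What does each partner bring? One partner is a chain of three nitrogens, N4, N2 and N6, and each nitrogen bears one methyl group. As drawn, N4 is double-bonded to N2, N2 carries a formal plus charge, and N6, joined to N2 by a single bond, carries a formal minus charge. The other partner has a triple bond between C7 and C8. C7 bears the trifluoromethyl group, and C8 bears the one hydrogen.

Which end of the chain bonds to which carbon? N4, the end with the double bond, bonds to C8, the carbon with the hydrogen. N6, the end with the minus charge, bonds to C7, the carbon with the trifluoromethyl group.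

What comes out? The product `C[N:4]1[CH:8]=[C:7](C(F)(F)F)[N:6](C)[N:2]1C` has a five-membered ring, and going round it one meets N4, N2, N6, C7 and C8. All three nitrogens keep their methyl groups, and the formal charges are gone. The one double bond of the ring joins C7 and C8. N2-N6 is drawn single on both sides.

Does the count of bonds balance? Around these five atoms the drawn bond orders come to six on the left: two for N4-N2, one for N2-N6 and three for C8-C7. On the right they also come to six: one each for the four single bonds of the ring and two for C8-C7.

What stands between the two sides? At the transition state the reacting atoms form a ring of five atoms, and the barrier belongs to this saddle point.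

Energies are electronic, at B3LYP-D3(BJ)/def2-SVP; the barrier is counted from the complex of the two partners; each number in a solvent rests on single points at the gas-phase geometries and is set against the gas phase; 0.5 kcal/mol or less counts as about the same.

The calculation gives a barrier of 9.5 kcal/mol in the gas phase.

In acetonitrile the conductor-like model lowers the barrier by 1.5 kcal/mol and SMD lowers it by 2.3 kcal/mol.

In toluene the conductor-like model lowers the barrier by 0.7 kcal/mol and SMD lowers it by 1.2 kcal/mol.

Of the two solvents in the conductor-like model, acetonitrile gives the lower barrier, by 0.8 kcal/mol.

Charges are IAO charges.

The labelled atoms are N4, N2 and N6 of the nitrogen chain and C7 and C8 of the triple bond; at them N4-C8 and N6-C7 form, N4-N2 drops to a single bond and C8-C7 drops to a double bond.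

Signs aside, the labelled atoms bear 0.20 e less charge at the transition state than at the reactant end of the path.

Take the 7,221 steps computed alike whose labelled atoms bear over 0.10 e less charge, signs aside, at the transition state: in every 100 of them acetonitrile in the conductor-like model lowers the barrier in 31, leaves it about the same in 37 and raises it in 32; this step is among the 31 with the lower barrier; in SMD acetonitrile lowers this step's barrier.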